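What could the forecaster see, and what not? It saw the reactant `C[CH2:3][C:6](=O)C[CH:8](O)O`, the two products `O=[C:6]1C[C:8]1(O)O` and `C[CH3:3]`, and the list of bonds that change. It saw no number of the calculation.

What do the drawn structures say? C3 is the methylene carbon of an ethyl group on the carbonyl carbon C6. C8 carries two hydroxyl groups and the hydrogen H8, and one methylene carbon stands between C8 and C6. In the products, C3-C6 breaks and C8-H8 breaks, while C3-H8 forms and gives ethane, and C8-C6 forms and gives a ring of three carbons. The reacting atoms C3, C6, C8 and H8 make a ring of four atoms at the saddle point.

How high did the forecaster put the barrier? The forecaster reasoned that the carbon-carbon bond to be given up at the carbonyl carbon was strong and unactivated. It mistakenly thought that the two hydroxyl groups would do nothing to weaken the bond of C8 to its hydrogen, though hydroxyl groups do weaken a C-H bond on the carbon that carries them. The forecaster argued that the small ring of reacting atoms should align the orbitals poorly for a hydrogen transfer and a ring closure in one motion. From all this it expected a very high barrier.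

Where did it place the transition state? The forecaster judged that the three-membered ring on a carbonyl group should put the products well above the reactant. It therefore expected a late transition state. The forecaster pictured C3-C6 as largely broken there, and it expected C8-H8 to be well stretched.

The RGD1 data set reports no path followed from this saddle point at a DFT level; it assigned the saddle point to this reaction with a trained classifier. The saddle point and the energies are the set's: electronic energies at B3LYP-D3/TZVP in the gas phase, each side as the set optimised it, each molecule on its own. Ours, at B3LYP-D3(BJ)/def2-SVP on the set's geometries, are the bond orders (Wiberg, IAO basis) and the IAO charges.

What does the saddle point look like? The calculation gives C3-H8 at 1.36 Å and C8-C6 at 2.58 Å and C8-H8 at 1.34 Å and C3-C6 at 2.43 Å at the transition state. In bond orders it shows a C8-H8 bond order of 0.43 and a C3-C6 bond order of 0.27.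

How far has each bond come? On the two bonds to hydrogen: C3-H8 stands at 52% of its change in bond order, and C8-H8 stands at 53% of its change in bond order. On the two carbon-carbon bonds: C3-C6 stands at 72% of its change in bond order, and C8-C6 stands at 20% of its change in bond order. Over all of them, the four forming and breaking bonds have made 49% of their change in bond order on average.

How high are the energies? The calculation gives a barrier above the reactant that comes to 98.4 kcal/mol. The two sides differ by a 55.7 kcal/mol reaction energy. For the way back the calculation gives a reverse barrier above the separate products that comes to 42.6 kcal/mol.

What became of the forecast? On the barrier: the blind forecast of 85.0 kcal/mol for the barrier lies 13.4 kcal/mol under the calculated value. On the bond from C8 to hydrogen: the blind forecast of 1.45 Å for C8-H8 at the transition state is 0.11 Å longer than the calculated value and counts as a hit. On the ethyl carbon and the carbonyl carbon: the forecast of 2.25 Å for C3-C6 is 0.18 Å shorter than the calculated value. On the position of the saddle point: the blind forecast that the transition state would be late does not hold: the transition state is central.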